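`COC(=O)[C:8]1=[C:3](C)[CH2:4][S@@:5](=O)[O:6][CH2:7]1>>COC(=O)[C:8]([C:3](C)=[CH2:4])=[CH2:7].O=[S:5]=[O:6]`

`CCOC(=O)[C:8]1=[C:3](C)[CH2:4][S@@:5](=O)[O:6][CH2:7]1>>CCOC(=O)[C:8]([C:3](C)=[CH2:4])=[CH2:7].O=[S:5]=[O:6]`

Each of the two reactions drawn here, read from left to right, is a retro-hetero-Diels-Alder loss of sulfur dioxide from a sultine to a diene.

Same in both: a ring of six atoms running C8, C3, C4, S5, O6, C7 and back to C8, with the ring double bond between C3 and C8, a methyl group on C3, and a second oxygen doubly bonded to S5 outside the ring. C4 and C7 are methylene carbons, one on the sulfur side and one on the oxygen side. Two bonds break, C4-S5 and C7-O6, and no bond forms between atoms that start unbonded. C3-C8 drops to a single bond. C4-C3 rises to a double bond, and so do C8-C7 and O6-S5. S5 leaves with its two oxygens as sulfur dioxide, the same product for both. The carbon part becomes a diene with C4 and C7 as its methylene ends.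

The changed group is the ester on C8: a methoxycarbonyl group in the methoxycarbonyl member, an ethoxycarbonyl group in the ethoxycarbonyl member. C8 is a reacting atom, joined to C3 and C7 in the ring. The actual difference, methyl against ethyl on the ester oxygen, lies further off, at the far end of that group, and the ester stays on C8 in each diene.

Electronic energy and the gas phase apply to every barrier here; no lower barrier is named where the two lie within 1.0 kcal/mol; the geometries come from B3LYP-D3(BJ)/def2-SVP for both levels; the zero of both barriers is the reactant at its lowest located minimum.

The methoxycarbonyl member comes to a barrier of 17.4 kcal/mol at B3LYP-D3(BJ)/def2-SVP, the ethoxycarbonyl member to one of 19.1 kcal/mol, a gap of 1.7 kcal/mol with the methoxycarbonyl member as the lower.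

At ωB97M-V/def2-TZVP the calculation gives 20.9 kcal/mol for the methoxycarbonyl member and 22.9 kcal/mol for the ethoxycarbonyl member; between the two lies a gap of 2.0 kcal/mol, the methoxycarbonyl member being the lower.

With the change of level the methoxycarbonyl member's barrier moves by +3.5 kcal/mol and the ethoxycarbonyl member's by +3.8 kcal/mol: the gap (the ethoxycarbonyl member's barrier less the methoxycarbonyl member's) goes from +1.7 kcal/mol to +2.0 kcal/mol and so moves by 0.3 kcal/mol.

Taking the counted pairs of the class together, 289 pairs of 249 reactions, a gap moves by 0.4 kcal/mol in the median where a barrier moves by 5.3 kcal/mol (sizes alone), and by 1.5 kcal/mol or less in eight pairs of ten; of the 148 pairs whose gap is called at B3LYP-D3(BJ)/def2-SVP, the order at ωB97M-V/def2-TZVP is the same in 118, the reverse in 1 and too close to call in 29; this pair is one of those counted.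

Turning to a further pair of the class, the gap at B3LYP-D3(BJ)/def2-SVP stands for the gap at ωB97M-V/def2-TZVP, give or take 1.5 kcal/mol in eight cases of ten; a single barrier is another matter: its median move, 5.3 kcal/mol, is at least twice the gap's, 0.4 kcal/mol; these numbers are on the change of level alone, not on how true either level is.

This pair's gap moves by 0.3 kcal/mol, within the allowance of 1.5 kcal/mol; the methoxycarbonyl member has the lower barrier at B3LYP-D3(BJ)/def2-SVP and at ωB97M-V/def2-TZVP alike: the order holds.

How often such an estimate holds was counted on some computed cases of the class; for further cases it may hold less often.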